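`[CH:1]#[N+:2][CH2-:5].FC(F)(F)C(F)(F)[CH:6]=[CH2:3]`

Two bonds have to be made in this reaction, C1-C3 and C5-C6, and none has to be broken outright: `[CH:1]#[N+:2][CH2-:5].FC(F)(F)C(F)(F)[CH:6]=[CH2:3]>>FC(F)(F)C(F)(F)[C@H:6]1[CH2:5][N:2]=[CH:1][CH2:3]1`. As drawn, from left to right, this step is a 1,3-dipolar cycloaddition of a nitrile ylide to an alkene.

Start with what is in the flask as drawn. In `[CH:1]#[N+:2][CH2-:5]` the chain runs C1, N2, C5. C1 carries one hydrogen and is triple-bonded to N2, N2 bears the formal positive charge, and C5 is a methylene end with the formal negative charge. In `FC(F)(F)C(F)(F)[CH:6]=[CH2:3]` the double bond joins C6 to the terminal methylene C3, and C6 carries the pentafluoroethyl group. C1 goes to C3 and C5 goes to C6, so a ring closes. C3-C6 drops to a single bond.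

The drawn product, `FC(F)(F)C(F)(F)[C@@H:6]1[CH2:3][CH:1]=[N:2][CH2:5]1`, is a five-membered ring holding one nitrogen. Walking round it from N2, the atoms run C5, C6, C3, C1 and back to N2. N2 is double-bonded to C1 there, and the formal charges on N2 and C5 are gone. The pentafluoroethyl group stays on C6, and C5 keeps its two hydrogens.

That is the job as drawn. What a working chemist wants next is a view of how it goes along the path, and the numbers need their ground rules. The setting, unless another is named: electronic energy, B3LYP-D3(BJ)/def2-SVP, the gas phase, with a barrier measured from the complex of the two partners. For the bonds, the charges are IAO charges and the bond orders are of Wiberg's kind, in the IAO basis. The path runs in one stage.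

Where does the transition state lie? The transition state lies at 29% of the stretch of the path in which the bonds change.

How high does it stand? The calculation gives a 3.6 kcal/mol barrier above the complex of the two partners, in electronic energy at B3LYP-D3(BJ)/def2-SVP in the gas phase. Right beside it the calculation puts a 5.3 kcal/mol barrier above the complex of the two partners, in electronic energy at ωB97M-V/def2-TZVP//B3LYP-D3(BJ)/def2-SVP in the gas phase.

For the atoms at that point, look at the pairs C1 with C3 and C5 with C6: at 29% of the stretch of the path in which the bonds change, the electronic energy at B3LYP-D3(BJ)/def2-SVP in the gas phase is 3.6 kcal/mol above the complex of the two partners, with C1-C3 at 2.36 Å (bond order 0.27), C5-C6 at 2.60 Å (0.19).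

How far have C1-C3 and C5-C6 come on their way to real bonds at the transition state? At the transition state the two forming bonds stand, on average, at 21% of their change in bond order; under 40% counts as early and over 60% as late, so it is early; the per cent of the stretch measures something else, the place on the way.

Take the same two bonds, C1-C3 and C5-C6, at a second point on the path: at 74% of the stretch of the path in which the bonds change, the electronic energy at B3LYP-D3(BJ)/def2-SVP in the gas phase is 26.2 kcal/mol below the complex of the two partners, with C1-C3 at 1.79 Å (bond order 0.85), C5-C6 at 2.14 Å (0.71).

At 74% of that stretch the path is not yet at its end: the energy there lies 42.7 kcal/mol above the minimum at the product end of the path. Over the whole step the calculation gives a -68.9 kcal/mol reaction energy between the minima at the two ends of the path, in electronic energy at B3LYP-D3(BJ)/def2-SVP in the gas phase.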